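`CC[C:6]1([OH:9])[NH:7][C:2]1(C)N`

A hydroxyl group and an ethyl group sit on C6, a methyl group and an amino group sit on C2, and N7, bonded to both of these carbons, carries one hydrogen, as drawn in `CC[C:6]1([OH:9])[NH:7][C:2]1(C)N>>[H]/[N:7]=[C:6](/CC)[C:2](C)(N)[OH:9]`. A class here gathers steps in which the same bonds change; in this step a carbon-oxygen bond forms, a carbon-nitrogen bond breaks, a carbon-oxygen bond breaks and a carbon-nitrogen single bond becomes a double bond; its fellow members are steps that start from one molecule, from two public data sets, recomputed here. Of a structure only the changing bonds, and which of them have an atom in common, decide on membership; 10 non-hydrogen atoms is the largest member's size. The reactant is an aziridine: C2, N7 and C6 make up a three-membered ring. C6 holds two heteroatoms, the ring nitrogen N7 and the hydroxyl oxygen O9, and C2 holds two as well, N7 and the nitrogen of its amino group. Neither ring carbon bears a hydrogen. Two bonds break in this step: C2-N7, which opens the ring, and C6-O9, which parts the hydroxyl oxygen from its carbon. One bond forms, C2-O9, between that same oxygen and the neighbouring ring carbon. C6-N7 rises to a double bond. The product is an open-chain imine: C6 now bears the double bond to N7 beside its ethyl group, N7 with its one hydrogen is joined to C6 alone, and C2 carries O9 as a new hydroxyl group beside its methyl and amino groups. The two barriers told here count from the minimum at the reactant end of the path; in this class one molecule passes through the saddle point; all at B3LYP-D3(BJ)/def2-SVP in the gas phase, the geometries and harmonic frequencies too. Vibrations keep half a quantum each even at absolute zero: the zero-point energy; its change on the way to the saddle point goes into the barrier. For this step the calculation gives 39.8 kcal/mol in electronic energy and 37.5 kcal/mol with zero-point energy: its correction is -2.3 kcal/mol. 134 of this class's steps give a median correction of -3.2 kcal/mol; their middle four fifths span -4.0 kcal/mol to -2.3 kcal/mol; the step told here lies at the upper end of that range. The rule to carry over: electronic barrier less 3.2 kcal/mol gives the barrier with zero-point energy, within 0.9 kcal/mol for at least four in five counted steps. Checked on this step itself: 36.6 kcal/mol from the rule, 37.5 kcal/mol from the calculation, a distance of 0.9 kcal/mol, inside the margin.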